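What happens, bond by bond, when these two molecules meet: `Fc1cc(F)cc([C:5]#[N+:6][CH2-:7])c1.Fc1cc(F)cc([C:9]#[N:1])c1>>Fc1cc(F)cc([C:5]2=[N:6][CH2:7][N:1]=[C:9]2c2cc(F)cc(F)c2)c1`?

Let us begin with the drawing and look at what sits on the reacting atoms. Partner A is `[CH2-:7][N+:6]#[C:5]c1cc(F)cc(F)c1`, which bears C5, N6 and C7, and partner B is `[N:1]#[C:9]c1cc(F)cc(F)c1`, which bears N1 and C9. In partner A, a phenyl ring with two fluorine atoms sits on C5, and C5 is drawn with a triple bond to N6, which has a positive formal charge. Beside N6 stands C7, a methylene end with a negative formal charge and two hydrogens. In partner B, the same kind of ring sits on C9, and N1 is the bare end of the cyano group.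

Now compare the two sides of the arrow. The product holds a five-membered ring with two nitrogen atoms in it. Two bonds form, C5-C9 and C7-N1, and the drawing shows no bond breaking. C9-N1 is drawn triple in partner B and double in the product, and C5-N6 likewise goes from triple in partner A to double.

As drawn, from left to right, this step is a 1,3-dipolar cycloaddition of a nitrile ylide to a cyano group.

That leaves several open questions. How long are the new bonds at the saddle point? Do they come along at one pace, or does one run on alone? Which partner gives electrons? How high is the climb, and where does the step end?

Take the geometry to begin with. The optimised structure has C5-C9 at 2.25 Å and C7-N1 at 2.36 Å at the transition state. The path ends at a C5-C9 distance of 1.51 Å at the product end of the path and a C7-N1 distance of 1.45 Å.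

How far has each bond come? Here, by bond order is meant the Wiberg bond order in the IAO basis, by charge the IAO charge, at B3LYP-D3(BJ)/def2-SVP. C5-C9 has covered 26% of the way to its product bond order at the transition state, and C7-N1 has covered 22% of the way to its product bond order. At the transition state, C5-C9 and C7-N1 are about equally far along. Two of the bonds already present show C9-N1 with a bond order of 2.57 at the transition state and C7-N6 with a bond order of 1.52. Along the path the bonds change in one stage, and the saddle point is early.

Which way does charge flow? Partner A has given up 0.19 e of charge at the transition state, and partner B has taken up 0.19 e of charge at the transition state. Among the frontier orbitals of the pair, the gap from the HOMO of partner A to the LUMO of partner B at B3LYP-D3(BJ)/def2-SVP, 3.7 eV, is smaller than the gap from the HOMO of partner B to the LUMO of partner A at B3LYP-D3(BJ)/def2-SVP, 5.8 eV.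

What does it cost to bend each partner into shape? For the energies, unless the sentence names something else, read every energy as electronic energy at ωB97M-V/def2-TZVP on geometries from B3LYP-D3(BJ)/def2-SVP in the gas phase and every barrier as measured from the separated molecules. On distortion, the electronic distortion energy of partner A at B3LYP-D3(BJ)/def2-SVP in the gas phase, 13.2 kcal/mol, is larger than that of partner B, 7.7 kcal/mol. And the contact between the bent partners? The calculation finds an electronic interaction energy of -17.9 kcal/mol between the two distorted partners at the transition state at B3LYP-D3(BJ)/def2-SVP in the gas phase.

How high, then, is the climb? The calculation gives a barrier that comes to 5.8 kcal/mol above the separated molecules, in electronic energy at ωB97M-V/def2-TZVP//B3LYP-D3(BJ)/def2-SVP in the gas phase.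

And where does the step end? Its computed end is a reaction energy of -65.8 kcal/mol between the separate, relaxed molecules of the two sides, in electronic energy at ωB97M-V/def2-TZVP//B3LYP-D3(BJ)/def2-SVP in the gas phase.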